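`C[N:8]([SiH3:4])[C:7](c1ccc(F)cc1)=[O:9]`

Three groups sit on N8 in the reactant of `C[N:8]([SiH3:4])[C:7](c1ccc(F)cc1)=[O:9]>>C/[N:8]=[C:7](\c1ccc(F)cc1)[O:9][SiH3:4]`: a methyl group, a silyl group with three hydrogens on Si4, and the carbonyl carbon C7. C7 bears the para-fluorophenyl ring and is double-bonded to O9.

As drawn, from left to right, this step is a 1,3-shift of a silyl group from nitrogen to oxygen.

What are the two molecules? The one on the left is an amide, `CN([SiH3])C(=O)c1ccc(F)cc1`, and the one on the right is its silyl imidate isomer, `C/N=C(/O[SiH3])c1ccc(F)cc1`. Both are neutral as drawn, and neither carries a formal charge on any atom.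

Which bonds are new on the product side, and which are gone? Si4-O9 is the new bond, joining silicon to the former carbonyl oxygen. Si4-N8 is lost. Between the same three heavy atoms of the amide unit, N8-C7 rises to a double bond and C7-O9 drops to a single bond.

What stands at the reacting atoms on the right? O9 has two partners, C7 and Si4, both through single bonds. N8 also has two partners: C7 through the double bond and the methyl carbon through a single bond. Si4 has O9 as its one partner besides its three hydrogens.

The energies are electronic, in the gas phase; one set of geometries, optimised at B3LYP-D3(BJ)/def2-SVP, serves both levels; each reaction energy is taken between the reactant and the product, each at its lowest located minimum. The reaction energy of this step is 3.7 kcal/mol at B3LYP/def2-SVP, 4.7 kcal/mol at B3LYP-D3(BJ)/def2-SVP; the shift is +1.0 kcal/mol. Among the 198 steps counted for this class, the median shift is +1.9 kcal/mol and eight of ten fall between +1.0 kcal/mol and +3.6 kcal/mol; this step is among those counted and lies at the lower end of that span. With a further step of this class in hand, the reaction energy at B3LYP-D3(BJ)/def2-SVP is estimated as the one at B3LYP/def2-SVP plus 1.9 kcal/mol, give or take 1.7 kcal/mol, as far as that span reaches from the median; such a margin covers the move from one level to the other and says nothing of the error left at the second. For this step the rule yields 3.7 kcal/mol plus 1.9 kcal/mol, that is 5.6 kcal/mol, against 4.7 kcal/mol at B3LYP-D3(BJ)/def2-SVP; the difference, 0.9 kcal/mol, is inside the margin.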